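Start with the ring of four reacting atoms at the saddle point, the ring in which the bonds of this step change: `[H]/N=[C:4](/[NH:1]CN)[CH:8](C)O>>C[CH2:8]O.N=[C:4]=[N:1]CN`. What changes in this step is this: a carbon-hydrogen bond forms, a carbon-carbon bond breaks, a hydrogen-nitrogen bond breaks and a carbon-nitrogen single bond becomes a double bond; the class of this step holds steps that start from one molecule, taken from two public data sets and computed anew, that share one pattern of such changes with it. In the steps of one class the same bonds change and the same ones share an atom; the members have at most 9 non-hydrogen atoms.

What do you have in front of you? One molecule, an amidine. Its central carbon, C4, has three neighbours: a doubly bonded nitrogen carrying a hydrogen, the nitrogen N1, and the carbon C8. What sits on N1? The hydrogen H1 and an aminomethyl group. And on C8? A methyl group, a hydroxyl group and one hydrogen of its own. Which atoms make up the ring, then? You go round it as C8, C4, N1, H1. Which bonds are lost? C8-C4 breaks, and N1-H1 breaks. Which are new? C8-H1 forms, and N1-C4 rises to a double bond. What comes out? Two molecules. In one, C8 bears the former H1 in the place of C4, which gives C8 two hydrogens and makes this molecule ethanol. In the other, C4 bears two double bonds, one to each nitrogen, which makes it a carbodiimide with the aminomethyl group on N1.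

One level throughout, B3LYP-D3(BJ)/def2-SVP, gas phase, geometries and harmonic frequencies included; in this class one molecule passes through the saddle point; each barrier is taken from the minimum at the reactant end of the path. No vibration is ever at rest; what all of them keep at absolute zero is the zero-point energy, and its change enters the barrier. This step's barrier goes from 99.6 kcal/mol in electronic energy to 92.5 kcal/mol with zero-point energy: by -7.1 kcal/mol. Among 163 steps of this class the correction runs from -6.6 kcal/mol to -3.5 kcal/mol in four cases of five, with -5.1 kcal/mol as its median; the step told here lies under that range. With 5.1 kcal/mol taken off, the electronic barrier met the barrier with zero-point energy within 1.6 kcal/mol in at least four of five counted steps; the same serves for a further step of the class. Checked on this step itself: 94.5 kcal/mol from the rule, 92.5 kcal/mol from the calculation, a distance of 2.0 kcal/mol, outside the margin.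

How often such an estimate holds was counted on some computed cases of the class; for further cases it may hold less often.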